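A: Two bonds are drawn as changing in `C[C:7]([CH3:6])=[C:8](C)[N-:5][N+:1]#[C:2]C(F)(F)F>>C[C:7](=[CH2:6])/[C:8](C)=[N:5]\[N:1]=[CH:2]\C(F)(F)F`: H6-C2 forms and H6-C6 breaks.
B: Walk me along the chain between those two ends.
A: C6 is a methyl carbon on C7, C7 is double-bonded to C8, C8 carries a methyl group and N5, N5 is joined to N1, and N1 is triple-bonded to C2, which bears the trifluoromethyl group. N5 has a formal negative charge and N1 a formal positive one. The chain C6, C7, C8, N5, N1, C2 holds six atoms, so H6 moves between its two ends.
B: And the drawn product?
A: The former H6 is bonded to C2, C6 is a methylene end, and the formal charges are gone. C6-C7 rises to a double bond, C8-N5 rises to a double bond, C7-C8 drops to a single bond, and N1-C2 drops to a double bond.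
B: What class of step is this?
A: As drawn, from left to right, this step is a [1,6] shift of hydrogen from a methyl group, cis to the dipole on the far carbon of the vinyl group, to the nitrile carbon of an N-vinyl nitrile imine, giving an azine. This shift is one of two rival steps of this nitrile imine, and this calculation does not show it to beat the other, ring closure to a 4H-pyrazole.
B: Then my questions concern the height. How high is the saddle point? From where is it counted? Does that number stay the same when the level changes?
A: Take them in turn. For the count, unless something else is named, an energy here is an electronic energy at ωB97M-V/def2-TZVP on geometries from B3LYP-D3(BJ)/def2-SVP in the gas phase and a barrier is counted from the reactant at its lowest located minimum.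
B: With that zero, where does the saddle point stand?
A: The calculation finds a barrier of 26.0 kcal/mol in electronic energy above the reactant at its lowest located minimum at ωB97M-V/def2-TZVP//B3LYP-D3(BJ)/def2-SVP in the gas phase.
B: The path also begins at a minimum, a starting point of its own. What is the count from there?
A: From that starting point, the same saddle point carries a barrier of 22.2 kcal/mol in electronic energy above the minimum at the reactant end of the path at ωB97M-V/def2-TZVP//B3LYP-D3(BJ)/def2-SVP in the gas phase.
B: Now keep the structures and change the level. What does each one give?
A: One set of structures, the saddle point and the minima on both sides as optimised at B3LYP-D3(BJ)/def2-SVP, gives a barrier in electronic energy above the reactant at its lowest located minimum in the gas phase of 24.4 kcal/mol at B3LYP-D3(BJ)/def2-SVP, 23.9 kcal/mol at B3LYP-D3(BJ)/6-31G(d), 23.4 kcal/mol at PBE0-D3(BJ)/def2-SVP and 26.0 kcal/mol at ωB97M-V/def2-TZVP.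
B: Set the level of the geometries beside its neighbour in that line-up. How far apart do they stand?
A: Going from B3LYP-D3(BJ)/def2-SVP to B3LYP-D3(BJ)/6-31G(d)//B3LYP-D3(BJ)/def2-SVP, in electronic energy in the gas phase, moves the barrier, counted from the reactant at its lowest located minimum, by 0.5 kcal/mol: the two values count as about the same.
B: Where does the step lead, once the former H6 is on C2?
A: The step has a reaction energy that comes to -33.2 kcal/mol in electronic energy between the minima at the two ends of the path at ωB97M-V/def2-TZVP//B3LYP-D3(BJ)/def2-SVP in the gas phase. The same step has a reaction energy that comes to -27.2 kcal/mol in electronic energy between the minima at the two ends of the path at B3LYP-D3(BJ)/def2-SVP in the gas phase.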